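`C[C:6](=O)[NH:8]C[C:1](=O)[NH2:9]`

Student: When a paper quotes one barrier for this amide exchange, how far does that number move if the level of theory is changed?

Tutor: Start with the ring of atoms in which the bonds change. At the saddle point the reacting atoms C1, N8, C6 and N9 form a ring of four, and every bond that changes lies along its edges. The starting molecule is `C[C:6](=O)[NH:8]C[C:1](=O)[NH2:9]`. In it N8 carries the acetyl carbon C6 and is joined through a methylene group to the carbonyl carbon C1, which holds the terminal amino nitrogen N9. Two bonds are made: N8-C1 forms, and C6-N9 forms. Two bonds are given up: C1-N9 breaks, and N8-C6 breaks. The two nitrogen atoms thus swap their carbonyl partners. N8 is already tied to C1 through the methylene carbon, so the new bond closes a ring of three atoms, `O=[C:1]1C[NH:8]1`, and the acetyl group leaves with N9 as `C[C:6](=O)[NH2:9]`.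

Now the convention for the energies: unless something else is named, an energy here is an electronic energy at B3LYP-D3(BJ)/def2-SVP in the gas phase, and a barrier is counted from the minimum at the reactant end of the path. The saddle point and the minima on both sides of it were optimised there, and every other level is a single point on those structures.

How high is the climb at the level that found the structures? The calculation gives a barrier of 88.0 kcal/mol in electronic energy above the minimum at the reactant end of the path at B3LYP-D3(BJ)/def2-SVP in the gas phase. What does the same functional give when its dispersion term is left off? The answer of the calculation is a barrier of 89.1 kcal/mol in electronic energy above the minimum at the reactant end of the path at B3LYP/def2-SVP//B3LYP-D3(BJ)/def2-SVP in the gas phase. As for the shift, going from B3LYP-D3(BJ)/def2-SVP to B3LYP/def2-SVP//B3LYP-D3(BJ)/def2-SVP, in electronic energy in the gas phase, raises the barrier, counted from the minimum at the reactant end of the path, by 1.1 kcal/mol. What comes from the other functional with its own basis set? There the calculation gives a barrier of 87.0 kcal/mol in electronic energy above the minimum at the reactant end of the path at ωB97M-V/def2-TZVP//B3LYP-D3(BJ)/def2-SVP in the gas phase.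

And where does the path end, counted between its two minima? For the products the calculation gives a reaction energy of 52.5 kcal/mol in electronic energy between the minima at the two ends of the path at B3LYP-D3(BJ)/def2-SVP in the gas phase. Next comes a reaction energy of 51.6 kcal/mol in electronic energy between the minima at the two ends of the path at B3LYP/def2-SVP//B3LYP-D3(BJ)/def2-SVP in the gas phase. The remaining single point yields a reaction energy of 50.6 kcal/mol in electronic energy between the minima at the two ends of the path at ωB97M-V/def2-TZVP//B3LYP-D3(BJ)/def2-SVP in the gas phase.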